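`Br/[CH:7]=[CH:4]/[CH2:9][N:6]=[N+:5]=[N-:3]>>Br[C@@H:7]([N:3]=[N+:5]=[N-:6])[CH:4]=[CH2:9]`

`Cl/[CH:7]=[CH:4]/[CH2:9][N:6]=[N+:5]=[N-:3]>>Cl[C@H:7]([N:3]=[N+:5]=[N-:6])[CH:4]=[CH2:9]`

One class holds both reactions shown: taken from left to right as drawn, either one is a [3,3]-sigmatropic shift of an allylic azide (Winstein rearrangement).

Both reactions share the same three-carbon chain, C7, C4 and C9, and the same azide nitrogens, N3, N5 and N6. On the left-hand side of each stands an allylic azide: N6 is bonded to C9, and the double bond joins C4 and C7. On the right-hand side stands its isomer, an azide bonded through N3 to C7, with a terminal double bond between C4 and C9. For the bromo member and the chloro member alike, N3-C7 forms and N6-C9 breaks. C4-C7 drops to a single bond, and C9-C4 rises to a double bond. The one group changed is the halogen: bromine in the bromo member, chlorine in the chloro member. On the left-hand side it sits on C7, with C4 between it and C9; on the right-hand side it sits on C7 as well, the carbon that now carries N3.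

The structures of reactants and products were optimised once, in the gas phase, and both media use them; one definition serves both members: right-hand side less left-hand side, taken between the reactant and the product, each at its lowest located minimum; the reaction energies compared are electronic ones, from the single level B3LYP-D3(BJ)/def2-SVP; a difference of 1.0 kcal/mol or less is too close to call; above that, the lower reaction energy is the more negative or less positive one.

Taken in the gas phase, the reaction energy is -1.7 kcal/mol in the bromo member's case and -0.6 kcal/mol in the chloro member's, so that the bromo member lies 1.1 kcal/mol lower.

The bromo member's reaction energy in a conductor-like polarizable continuum model of acetonitrile amounts to -0.9 kcal/mol, the chloro member's to 0.0 kcal/mol; neither is named as the lower, since 0.9 kcal/mol is too close to call.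

The chloro member's reaction energy less the bromo member's equals the energy of an exchange on paper, in which the chloro member's reaction runs forwards and the bromo member's backwards.

The shifts from the gas phase to the conductor-like model of acetonitrile are +0.8 kcal/mol (the bromo member) and +0.6 kcal/mol (the chloro member): the difference goes from +1.1 kcal/mol to +0.9 kcal/mol, a change of 0.2 kcal/mol.

For this class the count runs over 71 pairs, which draw on 50 reactions: one reaction energy shifts by 0.6 kcal/mol and a pair's difference by 0.6 kcal/mol (median sizes); in eight pairs out of ten the difference changes by 1.5 kcal/mol at most; a lower member is named in the gas phase in 51 pairs; in the conductor-like model of acetonitrile that member stays lower in 49, gives way in none, and the call is too close in 2; that count includes this pair.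

In the case of one more pair from this class, take the difference as it stands in the gas phase and use that value in the conductor-like model of acetonitrile: eight pairs out of ten stay within 1.5 kcal/mol; in 49 of the 51 ranked pairs the lower member stays the same; single reaction energies are shifted no more than differences in this class: 0.6 kcal/mol against 0.6 kcal/mol in the median; the accuracy of the continuum model is not what these counts test.

The rule, applied to this pair, misses by 0.2 kcal/mol, within the 1.5 kcal/mol allowed; the bromo member lies lower in the gas phase, while in the conductor-like model of acetonitrile no lower member can be named.

How often such an estimate holds was counted on some computed cases of the class; for further cases it may hold less often.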